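How high is the barrier to ring closure on this gold complex? The step runs `[Au+:4]<-1(<-[P:5](C2CCCCC2)(C2CCCCC2)C2CCCCC2)<-[CH:2]#[C:1]1CN[C:6](/C(=C/c1nccc(CCc2ccc(F)cc2)c1)O)=[O:3]>>[Au:4](/[CH:2]=[C:1]1\C[NH+]=[C:6]([O:3]1)/C(=C/c1cc(ccn1)CCc1ccc(F)cc1)O)<-[P:5](C1CCCCC1)(C1CCCCC1)C1CCCCC1`. What happens here is the attack of an amide oxygen on an alkyne bound to gold. The alkyne carbon C1 carries a methylene group bound to the amide nitrogen, while C6 carries O3 and an enol carbon, and that enol leads on to a pyridine ring with a fluorophenylethyl arm. Both geometries and energies were taken from OrbMol v2, which is a neural network potential. Arrows mark atoms through which ligands lend electrons to the metal, and neighbouring carbons with arrows are held side-on as one unit. The ligands of Au4 at the start include tricyclohexylphosphine, alongside the alkyne C2-C1. The whole carries one positive charge overall, and no counterion was included. In the drawing C1-O3 forms, and Au4-C1 breaks. The final drawing holds a five-membered ring of C1, O3, C6, the nitrogen and the methylene carbon. In that drawing gold sits on C2 alone, C2 and C1 share a double bond, O3-C6 has dropped to a single bond, and the ring nitrogen carries a hydrogen and a double bond to C6.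

The forecaster saw the structures, the type of step, the method and a remark on the start, but no number. The forecaster took the electron-rich tricyclohexylphosphine, donating heavily into the metal, to make the gold a strong but not extreme pi acid and to leave the alkyne only moderately activated. The bulk of that phosphine was not thought to hinder the attack. With C2 a terminal carbon, gold was judged to sit nearer C2 than C1, which left C1 the more electrophilic end and favoured closure to a five-membered ring there. The forecaster judged O3 a good nucleophile, helped by the ring nitrogen side and the enol-bearing substituent. It reasoned that most of the barrier came from the short tether, the bending of the alkyne and the slippage of gold toward a sigma bond at C2. Charge moving onto the forming protonated oxazoline found no stabilisation in the gas phase, the forecaster reasoned, but the conjugated enol and pyridine substituent could spread it. From this it expected an easy, probably exothermic step with a fairly early saddle point, in which slippage ran ahead of bond formation.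

The account of the calculated geometry begins at the metal. Au4-C1 is 2.32 Å in the starting form, 2.67 Å at the top of the barrier and 2.99 Å in the final form. On Au4-C1 in the transition state the forecaster offered 2.62 Å, which is 0.05 Å too short. Au4-C2 runs from 2.26 Å in the starting form to 2.13 Å at the top of the barrier and to 2.06 Å in the final form. The angle Au4-C2-C1 goes from 78° in the starting form to 101° at the top of the barrier and to 124° in the final form. At the top of the barrier the angle P5-Au4-C2 is 176°, in the final form 179°. The alkyne carbons and the amide carbonyl follow. At the top of the barrier C2-C1 reads 1.24 Å; it is 1.22 Å in the starting form and 1.31 Å in the final form. In the starting form O3-C6 is 1.23 Å, at the top of the barrier 1.23 Å, in the final form 1.29 Å. The new bond comes last among the distances. C1-O3 is 2.14 Å at the top of the barrier and 1.47 Å in the final form. On C1-O3 at the saddle the forecaster named 2.08 Å, which is 0.06 Å too short. OrbMol v2 was fitted to ωB97M-V/def2-TZVPD; a small network trained at this level on like steps corrected the electronic energies. The energies of the step come next. Gas-phase electronic energy is meant, counted from the first minimum. The path passes over a saddle point 16.0 kcal/mol above the start. One starting conformer stands behind the barrier. The guess for the barrier, 11.0 kcal/mol, turned out 5.0 kcal/mol too low. The end minus the start is -0.2 kcal/mol, too little to call one the lower.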